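Notes to self, starting from the groups around the reacting atoms as drawn: `C[C:6](=[O:1])/[CH:5]=[CH:4]\[O:2][C:9](=O)c1ccc(F)cc1>>C/[C:6]([O:1][C:9](=O)c1ccc(F)cc1)=[CH:5]/[CH:4]=[O:2]`. The step drawn here, read from left to right, is a 1,5-shift of an acyl group between the two oxygens of an enol ester of a 1,3-dicarbonyl compound.

On the left, C6 is a ketone carbon: it carries a methyl group, a double bond to O1 and a single bond to C5. C5 bears one hydrogen and is double-bonded to C4. C4 bears one hydrogen and O2, and O2 links on to C9. C9 is the carbonyl carbon of the ester group, with its own carbonyl oxygen and a para-fluorophenyl ring on it. So the left molecule is a ketone and an enol ester in one chain: O1, C6, C5, C4, O2, with the acyl group on O2 at the far end. Across the C5-C4 double bond, C6 and O2 are drawn cis.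

Now the bonds. C9 is the atom that changes its oxygen partner: the O2-C9 bond breaks and a new O1-C9 bond forms. The four bonds of the chain between O1 and O2 all change order as drawn: O1-C6 drops to a single bond, C6-C5 rises to a double bond, C5-C4 drops to a single bond, and C4-O2 rises to a double bond. The acyl group stays intact, the methyl group stays on C6, and the two hydrogens stay on C5 and C4.

The product is an enol ester on the other oxygen. C6 now bears the methyl group, O1 with the acyl group on it, and a double bond to C5; C4 is an aldehyde carbon, with its hydrogen and a double bond to O2. Across the new C6-C5 double bond, O1 and C4 are drawn cis.

In this class one molecule passes through the saddle point; level, geometries and harmonic frequencies: B3LYP-D3(BJ)/def2-SVP; an ideal gas, 298.15 K, 1 atm; barriers count from the reactant at its lowest located minimum. From electronic to Gibbs free energy a barrier adds three changes: zero-point energy, thermal enthalpy, and entropy times minus the temperature. 19.7 kcal/mol in electronic energy, 19.6 kcal/mol in free energy: a correction of -0.1 kcal/mol. Four in five of 213 counted reactions of the class show a correction from -0.2 kcal/mol to +1.6 kcal/mol, median +0.7 kcal/mol; here it lies inside that range. What to try on a further reaction of the class: add 0.7 kcal/mol, allow a margin of 0.9 kcal/mol; at least four cases in five stayed inside that. For this reaction the sum is 20.4 kcal/mol, the computed barrier 19.6 kcal/mol: a gap of 0.8 kcal/mol, inside the margin.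

How often such an estimate holds was counted on some computed cases of the class; for further cases it may hold less often.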